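A: Here is the step: `CO[C@@H:5]1[C:1](=O)[CH:8]=[C:9]1OC(F)(F)F>>CO/[CH:5]=[C:9](/OC(F)(F)F)[CH:8]=[C:1]=O`. Read the left side first. The ring has four members. C5 bears the methoxy group and one hydrogen, C9 bears the trifluoromethoxy group, C8 bears one hydrogen, and C1 is the carbonyl carbon.

B: So the two ether oxygens sit on neighbouring ring carbons, and C5 is bonded to both C1 and C9. What has to change to reach the right side?

A: C1-C5 breaks. C1-C8 rises to a double bond. C9-C5 rises to a double bond. C8-C9 drops to a single bond. On the right side C1 is doubly bonded to both C8 and its oxygen. The methoxy group stays on C5, and the trifluoromethoxy group stays on C9.

A: As drawn, from left to right, this step is an electrocyclic ring opening of a cyclobutenone to a vinylketene.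

B: What would one have expected from these structures alone?

A: The forecaster expected the methoxy group on C5 to feed electron density into the developing conjugated system. It reasoned that this donation would lower the barrier relative to a bare ring.

B: And the position of the transition state?

A: The forecaster judged the step strongly exothermic, so the transition state should come before the midpoint of the path.

B: One stage or more?

A: The forecaster pictured the bond cleavage and the rotation of the terminal carbons running together in one concerted motion. It expected no intermediate along the way.

B: Then let us walk the path. On what terms do the energies and bond orders stand?

A: What follows is electronic energy at B3LYP-D3(BJ)/def2-SVP in the gas phase wherever nothing else is named, with each barrier counted from the minimum at the reactant end of the path. By bond order is meant the Wiberg bond order in the IAO basis, by charge the IAO charge.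

B: What does C1-C5 look like on the climb?

A: 5% into the stretch of the path in which the bonds change, the electronic energy at B3LYP-D3(BJ)/def2-SVP in the gas phase stands at 13.5 kcal/mol above the minimum at the reactant end of the path; C1-C5 is 1.71 Å long (bond order 0.80).

B: Where does the transition state lie?

A: The transition state comes at 48% of the stretch of the path in which the bonds change.

B: And C1-C5 on that scale?

A: C1-C5 is half changed at 43% of that stretch.

B: How high is the saddle?

A: In the calculation the step has a barrier in electronic energy above the minimum at the reactant end of the path at B3LYP-D3(BJ)/def2-SVP in the gas phase that comes to 29.6 kcal/mol. Beside it stands a barrier in electronic energy above the minimum at the reactant end of the path at ωB97M-V/def2-TZVP//B3LYP-D3(BJ)/def2-SVP in the gas phase that comes to 34.7 kcal/mol.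

B: Now the forecast, point by point.

A: On the height, the blind forecast of 25.0 kcal/mol for the barrier in electronic energy above the minimum at the reactant end of the path at B3LYP-D3(BJ)/def2-SVP in the gas phase lies 4.6 kcal/mol under the calculated value. As for the place of the saddle, the blind forecast that the transition state would be early does not hold: judged by how far the bond changes have come, the transition state is central. The forecast that the path would run in one stage holds: the path runs in one stage.

B: What does C1-C5 look like at the last point we take?

A: 97% into the stretch of the path in which the bonds change, the electronic energy at B3LYP-D3(BJ)/def2-SVP in the gas phase stands at 13.1 kcal/mol above the minimum at the reactant end of the path; C1-C5 is 2.61 Å long (bond order 0.08). The point at 97% of that stretch is not the path's end: its energy stands 13.8 kcal/mol above the minimum at the product end of the path. The calculation gives a reaction energy in electronic energy between the minima at the two ends of the path at B3LYP-D3(BJ)/def2-SVP in the gas phase that comes to -0.7 kcal/mol. At this level and between these minima, the reaction energy lies above what the forecaster expected in judging the step strongly exothermic. With the geometries unchanged, a better level, ωB97M-V/def2-TZVP, gives this step a reaction energy of +3.0 kcal/mol. In electronic energy the path therefore ends above its start, not below. A path's ends need not be the lowest conformers: between the lowest located minima of the two sides, ωB97M-V/def2-TZVP gives an electronic reaction energy of -1.0 kcal/mol.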